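`CO[C:2]1=[C:1](C)[CH2:8][CH:6]=[CH:3][CH2:9]1>>CO[c:2]1[c:1](C)[cH:8][cH:6][cH:3][cH:9]1.[H][H]`

`CCC[C:2]1=[C:1](C)[CH2:8][CH:6]=[CH:3][CH2:9]1>>CCC[c:2]1[c:1](C)[cH:8][cH:6][cH:3][cH:9]1.[H][H]`

The two reactions drawn here belong to one class: read from left to right, each is a loss of dihydrogen from a cyclohexa-1,4-diene to an arene.

The two structures differ at one position: C2 carries a methoxy group, bound through its oxygen, in the methoxy member and an unbranched propyl group in the propyl member, and every other atom is drawn alike. Each reactant is a six-membered carbon ring. Its ring atoms run C2, C1, C8, C6, C3, C9 and back to C2, with double bonds at C1-C2 and C3-C6 and with C8 and C9 as the two methylene carbons between them. C1 bears a methyl group. In both members, H8 leaves C8 and H9 leaves C9, so H8-C8 and C9-H9 break, and the new bond H8-H9 forms. C8 and C9 lie three bonds apart along either side of the ring. The changed group stands on C2, where no bond forms or breaks as drawn. C2 is bonded directly to C9, which places the group next to a carbon that loses a hydrogen, and C1 separates C2 from C8. The products are dihydrogen and, from each member, an arene: the six ring atoms remain, C8 and C9 each keep one hydrogen, and the methyl group on C1 stands beside the methoxy group or the propyl group on C2.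

A gap is called only where it is larger than 1.0 kcal/mol; one set of geometries, from B3LYP-D3(BJ)/def2-SVP, serves both levels; the zero of both barriers is the reactant at its lowest located minimum; all barriers here are electronic energies in the gas phase.

At B3LYP/def2-SVP, the methoxy member has a barrier of 49.7 kcal/mol and the propyl member one of 47.4 kcal/mol, a gap of 2.3 kcal/mol with the propyl member as the lower.

At B3LYP-D3(BJ)/def2-SVP the calculation gives 47.6 kcal/mol for the methoxy member and 45.3 kcal/mol for the propyl member: the propyl member has the lower barrier, by 2.3 kcal/mol.

The methoxy member's barrier moves by -2.1 kcal/mol from B3LYP/def2-SVP to B3LYP-D3(BJ)/def2-SVP, the propyl member's by -2.1 kcal/mol: taken as the propyl member's barrier less the methoxy member's, the gap is -2.3 kcal/mol before the change and after, the same to the tenth.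

Taking the counted pairs of the class together, 107 pairs of 71 reactions, a barrier's move has a median size of 2.2 kcal/mol, a gap's move one of 0.1 kcal/mol, and eight of ten gaps move by no more than 0.2 kcal/mol; of the 46 pairs whose gap is called at B3LYP/def2-SVP, the order at B3LYP-D3(BJ)/def2-SVP is the same in 43, the reverse in none and too close to call in 3; this pair is one of those counted.

When a further pair of the class is taken up, the gap at B3LYP/def2-SVP stands for the gap at B3LYP-D3(BJ)/def2-SVP, give or take 0.2 kcal/mol in eight cases of ten; the barriers themselves move at least twice as far: 2.2 kcal/mol in the median against 0.1 kcal/mol; these numbers are on the change of level alone, not on how true either level is.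

With 0.0 kcal/mol, the move of this pair's gap lies within the allowance of 0.2 kcal/mol; and the order stands: the lower barrier is the propyl member's at B3LYP/def2-SVP and at B3LYP-D3(BJ)/def2-SVP.

How often such an estimate holds was counted on some computed cases of the class; for further cases it may hold less often.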